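`CN1[CH2:9][C:5](Cl)=[C:3](C)[CH2:8]1`

A: Start with the ring as drawn. C8 and C9 are the two saturated ring carbons, each bonded to the ring nitrogen, which carries a methyl group. C9 is bonded to C5, which bears the chlorine, and C8 is bonded to C3, which bears a methyl group. C5 and C3 share the ring's double bond.

B: And what happens to that ring?

A: The step is `CN1[CH2:9][C:5](Cl)=[C:3](C)[CH2:8]1>>Cn1[cH:9][c:5](Cl)[c:3](C)[cH:8]1.[H][H]`. As drawn, from left to right, this step is a loss of dihydrogen from a five-membered ring (a 1,4-elimination across the ring).

B: Which bonds change in the drawing?

A: H9-C9 breaks, C8-H8 breaks and H9-H8 forms. C5-C3 drops to a single bond, while C9-C5 and C3-C8 rise to double bonds.

B: What would one expect from the structures alone?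

A: The forecaster reasoned that groups on the double-bond carbons should perturb the two halves of the ring only slightly. It expected C8-H8 and H9-C9 to break in step. It expected the transition state to sit near the middle of the path. The path should run as a single smooth stage through one saddle point, with no intermediate.

B: And the barrier?

A: The forecaster argued that two strong carbon-hydrogen bonds would have to be largely broken at the saddle point while H9-H8 would be only partly formed. It reasoned that the driving force toward the product ring should offset part of that cost.

B: Let us take the calculation.

A: Energies are given in electronic energy at B3LYP-D3(BJ)/def2-SVP in the gas phase, unless something else is named, and a barrier is counted from the minimum at the reactant end of the path. The bond orders are of Wiberg's kind, in the IAO basis.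

B: Where does the transition state lie?

A: The transition state lies at 36% of the stretch of the path in which the bonds change. The atoms to watch there are H9, H8, C8 and C9: 36% into the stretch of the path in which the bonds change, the electronic energy at B3LYP-D3(BJ)/def2-SVP in the gas phase stands at 47.8 kcal/mol above the minimum at the reactant end of the path; H9-H8 is 1.10 Å long (bond order 0.41), H9-C9 is 1.51 Å long (0.47), C8-H8 is 1.51 Å long (0.47). The blind forecast that the transition state would be central holds: the three forming and breaking bonds have made 46% of their change in bond order at the transition state, on average: by that measure (under 40% early, over 60% late) it is central; where it lies on the way, in per cent of the stretch, is another measure.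

B: Do the bonds change together or one after the other?

A: The blind forecast that the two bonds would change together along the path holds: along the path C8-H8 and H9-H8 change together, and along the path C8-H8 and H9-C9 change together. C8-H8 and H9-C9 are about equally far along at the transition state.

B: How many stages does the path have?

A: The blind forecast that the path would run in one stage holds: the path runs in one stage.

B: How high is the barrier?

A: The calculation gives a barrier in electronic energy above the minimum at the reactant end of the path at ωB97M-V/def2-TZVP//B3LYP-D3(BJ)/def2-SVP in the gas phase that comes to 50.2 kcal/mol. The path itself has a barrier in electronic energy above the minimum at the reactant end of the path at B3LYP-D3(BJ)/def2-SVP in the gas phase that comes to 47.8 kcal/mol. The blind forecast of 50.0 kcal/mol for the barrier in electronic energy above the minimum at the reactant end of the path at B3LYP-D3(BJ)/def2-SVP in the gas phase lies 2.2 kcal/mol over the calculated value.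

B: What of H9-H8 toward the close of the stretch?

A: 99% into the stretch of the path in which the bonds change, the electronic energy at B3LYP-D3(BJ)/def2-SVP in the gas phase stands at 18.0 kcal/mol above the minimum at the reactant end of the path; H9-H8 is 0.77 Å long (bond order 0.93), H9-C9 is 2.15 Å long (0.04), C8-H8 is 2.15 Å long (0.04). The point at 99% of that stretch is not the path's end: its energy stands 11.3 kcal/mol above the minimum at the product end of the path. The step has a reaction energy in electronic energy between the minima at the two ends of the path at B3LYP-D3(BJ)/def2-SVP in the gas phase that comes to 6.7 kcal/mol.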